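`CC(C)(C)[C:4]#[N+:8][CH-:3]/[CH:9]=[CH:6]/C>>CC(C)(C)[C:4]1=[N:8][CH:3]=[CH:9][C@@H:6]1C`

`C/[CH:6]=[CH:9]/[CH-:3][N+:8]#[C:4]c1ccc([N+](=O)[O-])cc1>>C[C@@H:6]1[CH:9]=[CH:3][N:8]=[C:4]1c1ccc([N+](=O)[O-])cc1`

Taken from left to right as drawn, each of the two reactions is a 1,5-electrocyclisation of a C-vinyl nitrile ylide.

Both reactions share a chain of five atoms, C4, N8, C3, C9 and C6, with a methyl group on C6. On the left-hand side of the tert-butyl member and of the 4-nitrophenyl member this chain is open: C4 is joined to N8 by a triple bond, N8 bears a positive formal charge, C3 bears a negative formal charge, and C9 and C6 are joined by a double bond. On the right-hand side of each member stands a neutral five-membered ring of those five atoms. The bond that the right-hand side has and the left-hand side has not is C4-C6, which closes the ring. C3-C9 rises to a double bond. C9-C6 drops to a single bond. C4-N8 is drawn as a double bond on the right-hand side, in place of the triple bond, and both formal charges are gone. No bond is drawn as lost outright: every pair of atoms bonded on the left-hand side remains bonded on the right-hand side. The one group that is changed is the group on C4: a tert-butyl group in the tert-butyl member, a 4-nitrophenyl group in the 4-nitrophenyl member. On each side of the reaction it sits directly on C4, an atom whose bonds change. In the 4-nitrophenyl member the nitro group stands on the ring carbon opposite the one bonded to C4.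

Right-hand side less left-hand side, taken between the reactant and the product, each at its lowest located minimum: that is either member's reaction energy; which member has the lower, that is the more negative, reaction energy is said only for differences above 1.0 kcal/mol; the reaction energies compared come from the single level B3LYP-D3(BJ)/def2-SVP, for the gas phase; neither kind of energy has structures of its own: structures and harmonic frequencies are those of B3LYP-D3(BJ)/def2-SVP; in the zero-point-corrected energy each molecule's electronic energy is raised by the zero-point energy of its harmonic vibrations.

In electronic energy the reaction energy of the tert-butyl member is -36.5 kcal/mol and that of the 4-nitrophenyl member -39.5 kcal/mol; the 4-nitrophenyl member's reaction energy is the lower of the two, by 3.0 kcal/mol.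

Taken in the zero-point-corrected energy, the reaction energy is -33.9 kcal/mol in the tert-butyl member's case and -36.9 kcal/mol in the 4-nitrophenyl member's; the 4-nitrophenyl member's reaction energy is the lower of the two, by 3.0 kcal/mol.

The 4-nitrophenyl member's reaction energy less the tert-butyl member's equals the energy of an exchange on paper, in which the 4-nitrophenyl member's reaction runs forwards and the tert-butyl member's backwards.

As the kind of energy changes, the tert-butyl member's reaction energy shifts by +2.6 kcal/mol, the 4-nitrophenyl member's by +2.6 kcal/mol: the difference stays at -3.0 kcal/mol, the same to the tenth.

For this class the count runs over 121 pairs, which draw on 108 reactions: the median shift of a reaction energy is 2.0 kcal/mol in size, the median change of a difference 0.2 kcal/mol; eight in ten differences change by 0.4 kcal/mol or less; a lower member can be named in electronic energy in 82 pairs: in the zero-point-corrected energy the same member is lower in 81, the other in none, and the call is too close in 1; this pair is one of the pairs counted for the class.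

If a pair is a new one of this class, no correction is applied: the difference in electronic energy is taken over in the zero-point-corrected energy, and eight times out of ten that misses by 0.4 kcal/mol or less; of the 82 ranked pairs the ranking survives in 81; a difference changes by 0.2 kcal/mol in the median, a reaction energy on its own shifts by 2.0 kcal/mol: at least twice as much; the accuracy of the harmonic treatment is not what these counts test.

In this pair the difference is the same to the tenth at both settings, within the rule's 0.4 kcal/mol; in electronic energy as in the zero-point-corrected energy, the lower reaction energy belongs to the 4-nitrophenyl member.

How often such an estimate holds was counted on some computed cases of the class; for further cases it may hold less often.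

B3LYP-D3(BJ)/def2-SVP puts the electronic reaction energies too high: on the same geometries ωB97M-V/def2-TZVP gives -46.6 kcal/mol for the tert-butyl member and -50.2 kcal/mol for the 4-nitrophenyl member.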